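`CC(=O)O/[CH:3]=[CH:1]\[CH:7]=[CH2:6].[CH2:9]=[CH2:2]`

The ring of atoms in which the bonds change at the saddle point holds six carbons, C3, C1, C7 and C6 from one molecule and C9 and C2 from the other, as the labels of the reaction show: `CC(=O)O/[CH:3]=[CH:1]\[CH:7]=[CH2:6].[CH2:9]=[CH2:2]>>CC(=O)O[C@@H:3]1[CH:1]=[CH:7][CH2:6][CH2:9][CH2:2]1`. The step drawn here, read from left to right, is a Diels-Alder reaction.

The structures tell which bonds are involved. The open chain carries its two double bonds at C1-C3 and C6-C7, with the single bond C7-C1 between them, and the oxygen of the acetate ester stands on C3. The second molecule brings the double bond C9-C2. Two bonds form: C6-C9 is a new bond, and C3-C2 is a new bond. C1-C3, C6-C7 and C9-C2 each drop to a single bond, while C7-C1 rises to a double bond. The product, as drawn, is a six-membered carbocycle with its one remaining ring double bond at C7-C1 and the acetate ester still on C3.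

The saddle point and the minima on both sides were optimised at B3LYP-D3(BJ)/def2-SVP, and every other level is a single point on those geometries. How high is the barrier at each level, and how far does the number differ from one level to the next? Throughout, the setting, unless another is named: electronic energy, B3LYP-D3(BJ)/def2-SVP, the gas phase, with a barrier measured from the separated molecules.

The shifts come first. The opening single point keeps the basis set of the reference level. With B3LYP-D3(BJ)/def2-SVP as the reference, B3LYP/def2-SVP//B3LYP-D3(BJ)/def2-SVP gives a barrier, counted from the separated molecules, that is 8.8 kcal/mol higher, in electronic energy in the gas phase. The next one keeps the functional of the reference level and changes the basis set. With B3LYP-D3(BJ)/def2-SVP as the reference, B3LYP-D3(BJ)/6-31G(d)//B3LYP-D3(BJ)/def2-SVP moves the barrier, counted from the separated molecules, by no more than 0.6 kcal/mol, in electronic energy in the gas phase: the two values count as about the same. That new basis set then stays while the functional changes. With B3LYP-D3(BJ)/def2-SVP as the reference, M06-2X/6-31G(d)//B3LYP-D3(BJ)/def2-SVP gives a barrier, counted from the separated molecules, that is 1.4 kcal/mol higher, in electronic energy in the gas phase. A third functional enters with two basis sets. With B3LYP-D3(BJ)/def2-SVP as the reference, ωB97X-D/6-311+G(d,p)//B3LYP-D3(BJ)/def2-SVP gives a barrier, counted from the separated molecules, that is 6.0 kcal/mol higher, in electronic energy in the gas phase. The second of the two is the basis set of the reference level. With B3LYP-D3(BJ)/def2-SVP as the reference, ωB97X-D/def2-SVP//B3LYP-D3(BJ)/def2-SVP gives a barrier, counted from the separated molecules, that is 4.0 kcal/mol higher, in electronic energy in the gas phase.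

Now the barriers themselves, taken in the same sequence of levels. Keeping the structures of the saddle point and of the minima on both sides as B3LYP-D3(BJ)/def2-SVP gave them, the barrier in electronic energy above the separated molecules in the gas phase is 18.8 kcal/mol at B3LYP-D3(BJ)/def2-SVP, 27.6 kcal/mol at B3LYP/def2-SVP, 18.2 kcal/mol at B3LYP-D3(BJ)/6-31G(d), 20.2 kcal/mol at M06-2X/6-31G(d), 24.8 kcal/mol at ωB97X-D/6-311+G(d,p) and 22.8 kcal/mol at ωB97X-D/def2-SVP.

What does the step as a whole come to at these levels? The reference value is a -47.0 kcal/mol reaction energy between the separate, relaxed molecules of the two sides, in electronic energy at B3LYP-D3(BJ)/def2-SVP in the gas phase. The first single point yields a -40.4 kcal/mol reaction energy between the separate, relaxed molecules of the two sides, in electronic energy at B3LYP/def2-SVP//B3LYP-D3(BJ)/def2-SVP in the gas phase. Next stands a -48.2 kcal/mol reaction energy between the separate, relaxed molecules of the two sides, in electronic energy at B3LYP-D3(BJ)/6-31G(d)//B3LYP-D3(BJ)/def2-SVP in the gas phase. The sequence continues with a -53.2 kcal/mol reaction energy between the separate, relaxed molecules of the two sides, in electronic energy at M06-2X/6-31G(d)//B3LYP-D3(BJ)/def2-SVP in the gas phase. Then comes a -49.8 kcal/mol reaction energy between the separate, relaxed molecules of the two sides, in electronic energy at ωB97X-D/6-311+G(d,p)//B3LYP-D3(BJ)/def2-SVP in the gas phase. The closing entry is a -54.3 kcal/mol reaction energy between the separate, relaxed molecules of the two sides, in electronic energy at ωB97X-D/def2-SVP//B3LYP-D3(BJ)/def2-SVP in the gas phase.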